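`Br[C:6]#[N+:8][O-:4].CCO[C:5](C)=[CH2:2]`

Two bonds have to be made, C6-C5 and O4-C2, in the reaction `Br[C:6]#[N+:8][O-:4].CCO[C:5](C)=[CH2:2]>>CCO[C@@:5]1(C)[C:6](Br)=[N:8][O:4][CH2:2]1`. On the left, C6 carries the bromine and is drawn triply bonded to N8, which in turn carries O4; N8 bears the formal positive charge and O4 the formal negative one. C6 and O4 are thus the two end atoms of a chain of three. In the other partner, C5 carries an ethoxy group and a methyl group and is double-bonded to the methylene end C2. Each end of the chain finds one atom of this double bond, so a ring closes. In the product that ring has five members: C5, C6, N8, O4 and C2. C5-C2 drops to a single bond there, and C6-N8 is drawn as a double bond where the reactant shows a triple one. O4-N8 is drawn as a single bond on both sides and stands in the ring. C5 now holds four groups: the ethoxy oxygen, the methyl group, C2 and C6.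

As drawn, from left to right, this step is a 1,3-dipolar cycloaddition of a nitrile oxide to an alkene.

The drawing leaves open the height of the way from one side to the other and the place of the transition state on that way. Unless the sentence names something else, read every energy as electronic energy at B3LYP-D3(BJ)/def2-SVP in the gas phase and every barrier as measured from the complex of the two partners. By bond order is meant the Wiberg bond order in the IAO basis, by charge the IAO charge.

On the climb, the atom pairs to read are C6 with C5 and O4 with C2: the point at 25% of the stretch of the path in which the bonds change has an electronic energy at B3LYP-D3(BJ)/def2-SVP in the gas phase of 14.8 kcal/mol above the complex of the two partners, with 2.33 Å for C6-C5 (bond order 0.20), 2.37 Å for O4-C2 (0.18). How high does the path go? The calculation arrives at a barrier that comes to 15.2 kcal/mol above the complex of the two partners, in electronic energy at B3LYP-D3(BJ)/def2-SVP in the gas phase. Beside it stands a barrier that comes to 19.5 kcal/mol above the complex of the two partners, in electronic energy at ωB97M-V/def2-TZVP//B3LYP-D3(BJ)/def2-SVP in the gas phase.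

Where on the stretch does the transition state lie? 32% of the stretch of the path in which the bonds change lies before the transition state. And how far have the forming bonds come at that saddle point? At the transition state the two forming bonds stand, on average, at 27% of their change in bond order; under 40% counts as early and over 60% as late, so it is early; the per cent of the stretch measures something else, the place on the way. Along the path the bonds change in one stage.

On the product side of the transition state, C6-C5 and O4-C2 are again the bonds to read: the point at 99% of the stretch of the path in which the bonds change has an electronic energy at B3LYP-D3(BJ)/def2-SVP in the gas phase of 29.1 kcal/mol below the complex of the two partners, with 1.61 Å for C6-C5 (bond order 0.90), 1.58 Å for O4-C2 (0.88). At 99% of that stretch the path is not yet at its end: the energy there lies 10.9 kcal/mol above the minimum at the product end of the path. For the step as a whole, the calculation finds a reaction energy that comes to -40.0 kcal/mol between the minima at the two ends of the path, in electronic energy at B3LYP-D3(BJ)/def2-SVP in the gas phase. This step's reaction energy is better taken from ωB97M-V/def2-TZVP, which on the same geometries gives -49.4 kcal/mol.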